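Which bonds are made and which are altered in `Br[C:4]#[N+:9][O-:3].CC[C:7]#[C:8]C(=O)OC>>CC[c:7]1[c:4](Br)[n:9][o:3][c:8]1C(=O)OC`, and how high is the barrier of this step?

The step drawn here, read from left to right, is a 1,3-dipolar cycloaddition of a nitrile oxide to an alkyne.

Two bonds have to be made, C4-C7 and O3-C8, and no bond is drawn as broken outright. C4-N9 and C7-C8 are each drawn as triple bonds in the reactants and as ring bonds in the product, while N9 and O3 stay bonded to each other. The nitrile oxide `[O-:3][N+:9]#[C:4]Br` is a chain of three reacting atoms, C4, N9 and O3. C4 bears a bromine atom and is triple-bonded to N9; N9 carries the formal positive charge, and O3, bonded to N9 alone, carries the formal negative charge. The alkyne `CC[C:7]#[C:8]C(=O)OC` holds its triple bond between two different ends: C7 bears an ethyl group, and C8 bears a methyl ester group, attached through the carbonyl carbon. The labels pair the ends of the two molecules: C4 goes to the ethyl-bearing carbon C7, and O3 goes to the ester-bearing carbon C8. At the saddle point the reacting atoms form a ring of five atoms. What is new in the product `CC[c:7]1[c:4](Br)[n:9][o:3][c:8]1C(=O)OC` is a five-membered ring, closed by C4-C7 and O3-C8, in which the formal charges are gone. C4 now bears the bromine atom inside that ring, C7 the ethyl group and C8 the ester group, and N9 and O3 carry no substituent.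

Electronic energies in the gas phase, barriers from the separated molecules; both levels on geometries from B3LYP-D3(BJ)/def2-SVP. From B3LYP-D3(BJ)/def2-SVP to B3LYP-D3(BJ)/def2-TZVP this step's barrier goes from 7.5 kcal/mol to 9.5 kcal/mol: by +2.0 kcal/mol. Of its class 111 steps are computed alike: for them that move has a median of +2.8 kcal/mol, and eight of ten lie between +2.2 kcal/mol and +3.8 kcal/mol: this step lies under the lower end of that span. Add the class's median to a barrier at B3LYP-D3(BJ)/def2-SVP: in eight of ten or more of these steps the sum lay within 1.0 kcal/mol of the barrier at B3LYP-D3(BJ)/def2-TZVP; on a next step of the class allow for as much. For this step the sum is 10.3 kcal/mol and the barrier at B3LYP-D3(BJ)/def2-TZVP 9.5 kcal/mol: 0.8 kcal/mol apart, within the allowance; the allowance is the longer of the span's two sides, so a step beyond the span's nearer end can still lie within the allowance; without the median added the miss is 2.0 kcal/mol; this step is one of the 111 steps counted.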